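The question: how high is the barrier of `CC1(C)C[C@H:2]2[CH:3]=[N:8][C@:5]1(C)[N:6]=[N:1]2>>CC1(C)C[CH:2]=[CH:3][N:8]=[C:5]1C.[N:1]#[N:6]`, and what happens to it when one methyl group on the unlabelled ring carbon next to C5 gives way to a methylsulfonyl group, as in `C[C@]12N=C[C@H](C[C@]1(C)S(C)(=O)=O)N=N2`?

C5 carries a methyl group and is bonded to N6, N8 and the ring carbon that holds the varied group. C2 carries a hydrogen and is bonded to N1, C3 and a ring methylene. That unlabelled ring carbon holds two methyl groups in one member, and a methyl and a methylsulfonyl group in the other. The change sits next to C5, an atom that loses a bond, and stands on no reacting atom itself. As drawn, C5-N6 and N1-C2 break, and N1 and N6 leave as dinitrogen, with N1-N6 rising to a triple bond. In the ring that remains, C5-N8 rises to a double bond, C2-C3 rises to a double bond and C3-N8 drops to a single bond.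

From the structures one would expect C5-N6 to stretch ahead of N1-C2 and leave a partial positive charge shared by C5 and N8. The forecaster reasoned that the methylsulfonyl group would pull electron density away from C5 and from the lone pair of N8. The forecaster concluded that this pull should raise the barrier. That pull would be attenuated on its way through saturated carbon. The forecaster expected the methyl member to have the lower barrier, and it guessed a definite gap between the two members.

Energies are given in electronic energy at ωB97M-V/def2-TZVP//B3LYP-D3(BJ)/def2-SVP in the gas phase, unless something else is named, and a barrier is counted from the reactant at its lowest located minimum. The blind forecast that the methyl member would have the lower barrier does not hold: the barrier in electronic energy above the reactant at its lowest located minimum at ωB97M-V/def2-TZVP//B3LYP-D3(BJ)/def2-SVP in the gas phase for the methyl member, 10.1 kcal/mol, is higher than that for the methylsulfonyl member, 8.4 kcal/mol. On the size of the difference, the blind forecast of 1.5 kcal/mol for the gap by which the methyl member would lie below the other, both barriers taken in electronic energy above the reactant at its lowest located minimum at ωB97M-V/def2-TZVP//B3LYP-D3(BJ)/def2-SVP in the gas phase, came out 3.2 kcal/mol too large. From one member to the other, the barrier in electronic energy above the reactant at its lowest located minimum at ωB97M-V/def2-TZVP//B3LYP-D3(BJ)/def2-SVP in the gas phase of the methylsulfonyl member lies 1.7 kcal/mol below that of the methyl member.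

Now the two transition states. The varied group stands on the neighbour of C5. The bond to ask about next is C5-N6, and then N1-C2. The bond orders are of Wiberg's kind, in the IAO basis, at B3LYP-D3(BJ)/def2-SVP. C5-N6 and N1-C2 are about equally far along at the transition state of the methylsulfonyl member, and at the transition state of the methyl member, N1-C2 and C5-N6 are about equally far along. As for the place of the saddle point on the path, the transition state is early in both members. Set side by side, the two members are about the same in the mean share of their change in bond order that the two breaking bonds have made, the share of its change in bond order that C5-N6 has made, the share of its change in bond order that N1-C2 has made and the synchronicity, all at the transition state.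

The step ends in dinitrogen and a ring of six atoms in each member, `CC1=NC=CCC1(C)C` for the methyl member and `CC1=NC=CC[C@]1(C)S(C)(=O)=O` for the methylsulfonyl member. The reaction energy in electronic energy between the separate, relaxed molecules of the two sides at ωB97M-V/def2-TZVP//B3LYP-D3(BJ)/def2-SVP in the gas phase for the methyl member, -35.0 kcal/mol, is higher than that for the methylsulfonyl member, -37.8 kcal/mol.

The barrier can also be read at the level of the geometries. The barrier in electronic energy above the reactant at its lowest located minimum at B3LYP-D3(BJ)/def2-SVP in the gas phase for the methylsulfonyl member, 5.1 kcal/mol, is lower than that for the methyl member, 6.8 kcal/mol.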